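What do people mean by "the barrier" of this step, when one saddle point can be quoted as several numbers?

Take the bonds in `CO[C:3](=[CH2:1])[CH-:9][N+:8]#[C:4]c1cccnc1>>CO[C:3]1=[CH:9][N:8]=[C:4](c2cccnc2)[CH2:1]1`: C4-C1 has to form, and no bond has to break. C3-C1 drops to a single bond and C9-C3 rises to a double bond. C4-N8 is drawn triple on the left and double on the right. The formal charges on C9 and N8 are gone on the right. The product carries a five-membered ring. The methoxy group stays on C3 and the pyridine ring on C4. The step drawn here, read from left to right, is a 1,5-electrocyclisation of a C-vinyl nitrile ylide.

Two questions stand open. How high is the climb from the reactant to the saddle point? And how far does that number move when the kind of energy or the level of theory changes?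

The answer needs a convention: unless something else is named, an energy here is an electronic energy at ωB97M-V/def2-TZVP on geometries from B3LYP-D3(BJ)/def2-SVP in the gas phase and a barrier is counted from the reactant at its lowest located minimum. On that footing the calculation gives a barrier of 11.2 kcal/mol above the reactant at its lowest located minimum, in electronic energy at ωB97M-V/def2-TZVP//B3LYP-D3(BJ)/def2-SVP in the gas phase. That is the starting number for everything below.

Now go through the kinds of energy, one at a time. Zero-point energy comes in next, and the step shows a barrier of 10.9 kcal/mol above the reactant at its lowest located minimum, in electronic energy with zero-point energy at ωB97M-V/def2-TZVP//B3LYP-D3(BJ)/def2-SVP in the gas phase. The enthalpy of activation is the heat taken up at constant pressure in going from the reactant to the saddle point, with zero-point and thermal energy counted in. For this step it comes out as a barrier of 10.3 kcal/mol above the reactant at its lowest located minimum, in enthalpy at ωB97M-V/def2-TZVP//B3LYP-D3(BJ)/def2-SVP in the gas phase. Free energy is the next kind, and the harmonic treatment yields a barrier of 12.3 kcal/mol above the reactant at its lowest located minimum, in free energy (harmonic, 1 atm) at ωB97M-V/def2-TZVP//B3LYP-D3(BJ)/def2-SVP in the gas phase. Handling the low modes after Grimme brings a barrier of 11.7 kcal/mol above the reactant at its lowest located minimum, in free energy (low modes after Grimme, 1 atm) at ωB97M-V/def2-TZVP//B3LYP-D3(BJ)/def2-SVP in the gas phase. Then comes the standard state. The harmonic treatment now yields a barrier of 12.3 kcal/mol above the reactant at its lowest located minimum, in free energy (harmonic, 1 M) at ωB97M-V/def2-TZVP//B3LYP-D3(BJ)/def2-SVP in the gas phase. With the low modes handled after Grimme, the step shows a barrier of 11.7 kcal/mol above the reactant at its lowest located minimum, in free energy (low modes after Grimme, 1 M) at ωB97M-V/def2-TZVP//B3LYP-D3(BJ)/def2-SVP in the gas phase.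

Next, keep the geometries and change the level of theory. With the saddle point and the minima on both sides kept as optimised at B3LYP-D3(BJ)/def2-SVP, the barrier in electronic energy above the reactant at its lowest located minimum in the gas phase comes to 12.3 kcal/mol at B3LYP-D3(BJ)/def2-SVP, 13.3 kcal/mol at M06-2X/6-311+G(d,p), 11.1 kcal/mol at PBE0-D3(BJ)/def2-TZVP, 13.0 kcal/mol at ωB97X-D/def2-SVP and 11.2 kcal/mol at ωB97M-V/def2-TZVP. Each of the others can also be set against the level of the geometry itself. For the first of them, in electronic energy in the gas phase, the change from B3LYP-D3(BJ)/def2-SVP to M06-2X/6-311+G(d,p)//B3LYP-D3(BJ)/def2-SVP moves the barrier, counted from the reactant at its lowest located minimum, by 1.0 kcal/mol: the two values count as about the same. For the second, in electronic energy in the gas phase, the change from B3LYP-D3(BJ)/def2-SVP to PBE0-D3(BJ)/def2-TZVP//B3LYP-D3(BJ)/def2-SVP lowers the barrier, counted from the reactant at its lowest located minimum, by 1.2 kcal/mol. For the third, in electronic energy in the gas phase, the change from B3LYP-D3(BJ)/def2-SVP to ωB97X-D/def2-SVP//B3LYP-D3(BJ)/def2-SVP moves the barrier, counted from the reactant at its lowest located minimum, by 0.7 kcal/mol: the two values count as about the same.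

Last, consider where the step leads. The step has a -39.1 kcal/mol reaction energy between the minima at the two ends of the path, in electronic energy at B3LYP-D3(BJ)/def2-SVP in the gas phase. It also has a -44.8 kcal/mol reaction energy between the minima at the two ends of the path, in electronic energy at ωB97M-V/def2-TZVP//B3LYP-D3(BJ)/def2-SVP in the gas phase.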